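Start with what hangs on the reacting atoms. In `C[N-:5][N+:1]#[C:3]C(F)(F)F` the carbon C3 carries a trifluoromethyl group and is drawn with a triple bond to N1, which bears the formal positive charge. N1 is joined in turn to N5, which bears the formal negative charge and a methyl group. The partner is `CN(C)[CH:8]=[CH2:2]`. Its C8 carries a dimethylamino group and one hydrogen, while C2 is a plain methylene end.

The product is `CN(C)[C@@H:8]1[N:5](C)[N:1]=[C:3](C(F)(F)F)[CH2:2]1`, a ring of five atoms as drawn. To get there, C3-C2 forms and N5-C8 forms. C3-N1 is drawn triple in the starting material and double in the product, and C2-C8 drops to a single bond. The dimethylamino carbon ends up next to the methylated nitrogen, and the methylene carbon next to the carbon with the trifluoromethyl group.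

That leaves the questions a drawing cannot settle. Do the two new bonds close in one motion or one after the other? Where on the path does the transition state lie? How high is the climb to it?

Two conventions come before any numbers. For the bonds, bond orders are Wiberg bond orders in the IAO basis. For the energies, what follows is electronic energy at B3LYP-D3(BJ)/def2-SVP in the gas phase wherever nothing else is named, with each barrier counted from the complex of the two partners.

Now walk the path from the reactant end, watching the two gaps that have to close, carbon to carbon and nitrogen to carbon. The calculation finds that at 1% of the stretch of the path in which the bonds change the electronic energy at B3LYP-D3(BJ)/def2-SVP in the gas phase is 1.5 kcal/mol above the complex of the two partners, with C3-C2 at 2.56 Å (bond order 0.12), N5-C8 at 3.24 Å (0.03).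

The next thing to locate is the top of the hill. In the computed path the transition state comes at 9% of the stretch of the path in which the bonds change. The reacting atoms form a ring of five atoms there. The climb itself comes out as a barrier of 1.9 kcal/mol in electronic energy above the complex of the two partners at B3LYP-D3(BJ)/def2-SVP in the gas phase. On the same geometries, the second method gives a barrier of 4.3 kcal/mol in electronic energy above the complex of the two partners at ωB97M-V/def2-TZVP//B3LYP-D3(BJ)/def2-SVP in the gas phase.

Beyond the top, the thing to keep an eye on is the nitrogen end of the ring. How long is the gap between N5 and C8 once the carbon end looks like an ordinary bond? Going on toward the product, at 76% of the stretch of the path in which the bonds change the electronic energy at B3LYP-D3(BJ)/def2-SVP in the gas phase is 29.0 kcal/mol below the complex of the two partners, with C3-C2 at 1.53 Å (bond order 0.95), N5-C8 at 2.15 Å (0.42).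

What kind of path is this, then, and is there a resting place anywhere between the two closures? According to the calculation, the path runs in two stages through a single transition state, with no minimum between them.

That leaves the sequence of the two ring-closing bonds, and here along the path C3-C2 changes before N5-C8.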